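The forecaster could see the drawn structures, the bonds that change, the level of theory and the medium. It could see no number from any calculation.

The step as drawn is `N[C:1]1([OH:9])N[CH:8]1O.C[CH:2]=[CH2:6]>>C[CH:2]([CH3:6])[CH:8](O)N[C:1](N)=[O:9]`. Partner A is `N[C:1]1([OH:9])N[CH:8]1O`, which bears C1, H9, C8 and O9, and partner B is `[CH2:6]=[CH:2]C`, which bears C2 and C6.

What do the structures show? Partner A carries a three-membered ring made of C1, a nitrogen and C8. C1 also bears an amino group and the hydroxyl group of O9 and H9, and C8 bears a second hydroxyl group. Partner B has a methyl group on C2, and a double bond joins C2 to the terminal carbon C6. In this one step C8-C1 breaks and the ring opens, O9-H9 breaks, C8-C2 forms and C6-H9 forms. C1-O9 rises to a double bond and C2-C6 drops to a single bond, so C1 ends up as a carbonyl carbon carrying two nitrogens. The atoms H9, O9, C1, C8, C2 and C6 form a ring of six atoms at the transition state.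

What should such a step cost? The forecaster reasoned that this should be a concerted shift of the ene type. It reasoned that a simple, unactivated alkene should still demand a real climb, since several bonds would change at once.

What should the transition state look like? The forecaster reasoned that gaining a carbonyl and losing the ring should make the step strongly exothermic. The forecaster reasoned that this should hold bond making short of the midpoint, and it argued that the ring bond must already be stretched for the transfer to go. The forecaster judged that the transition state would be central overall.

Which lengths should stand out? The forecaster expected C8-C2 to be long at the saddle point. The forecaster expected O9-H9 to be only moderately stretched, since the hydrogen transfer should trail the ring opening.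

How high is the climb? Energies are given in electronic energy at B3LYP-D3(BJ)/def2-SVP in the gas phase, unless something else is named, and a barrier is counted from the separated molecules. The path has a single stage, and its saddle point has a single imaginary frequency of 949i cm-1. The calculation gives a 29.6 kcal/mol barrier in electronic energy above the separated molecules at B3LYP-D3(BJ)/def2-SVP in the gas phase. The blind forecast of 29.0 kcal/mol for the barrier in electronic energy above the separated molecules at B3LYP-D3(BJ)/def2-SVP in the gas phase was 0.6 kcal/mol too low, which counts as a hit.

Where does that energy go? The geometry of the saddle point demands 64.4 kcal/mol of electronic energy to distort partner A into its transition-state shape at B3LYP-D3(BJ)/def2-SVP in the gas phase. It also demands 15.5 kcal/mol of electronic energy to distort partner B into its transition-state shape at B3LYP-D3(BJ)/def2-SVP in the gas phase. Facing these stands an electronic interaction energy of -50.4 kcal/mol between the two distorted partners at the transition state at B3LYP-D3(BJ)/def2-SVP in the gas phase.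

What do the frontier orbitals offer? The gap from the HOMO of partner B to the LUMO of partner A, 7.9 eV, is larger than the gap from the HOMO of partner A to the LUMO of partner B, 6.9 eV.

How far apart are the atoms at the saddle point? Take the new carbon-carbon bond. The product end of the path has a C8-C2 distance of 1.55 Å at the product end of the path. The optimised saddle point has a C8-C2 distance of 2.47 Å at the transition state; the forecast of 2.25 Å for C8-C2 was 0.22 Å too short.

Next comes the hydroxyl group on C1. Its hydrogen starts from an O9-H9 distance of 0.97 Å at the reactant end of the path. The saddle point has an O9-H9 distance of 1.36 Å at the transition state. The forecast of 1.20 Å for O9-H9 was 0.16 Å too short.

Which bonds carry the imaginary mode? O9-H9 makes up 55% of the stretching of the four forming and breaking bonds in the imaginary mode, and C6-H9 makes up 39% of the stretching of the four forming and breaking bonds in the imaginary mode.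

Now the bond orders: bond orders are Wiberg bond orders in the IAO basis. The two new bonds stand at a bond order of 0.56 for C6-H9 at the transition state and a bond order of 0.25 for C8-C2. The two bonds that break stand at a bond order of 0.31 for O9-H9 and a bond order of 0.57 for C8-C1.

How far has each bond come? C6-H9 has covered 57% of the way to its product bond order, and C8-C2 has covered 26% of the way to its product bond order. O9-H9 has covered 62% of the way to its product bond order, and C8-C1 has covered 38% of the way to its product bond order. By these bond orders, the forecast that the hydrogen transfer would trail the ring opening does not hold. On average the four forming and breaking bonds stand at 46% of their change in bond order. Turning to the look of the saddle point as a whole, the blind forecast that the transition state would be central holds: the transition state is central. With the geometries unchanged, a better level, ωB97M-V/def2-TZVP, gives this step a barrier of 40.5 kcal/mol.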